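Both aromatic rings, the fused lactam ring and every side chain stay as they are on both sides of the step, and only the way the rings face each other changes. The molecule is this: `c1c[c:7]([c:1]([cH:3]c1OCC(O)=O)-[c:4]1[cH:5]c2c(C(C)(C)CC(N2CC)=O)c[c:8]1[CH3:2])[O:9]C(F)(F)F`. Both geometries and energies stem from the neural network potential OrbMol v2. The moving part is the bond C4-C1, which joins the benzene ring of the lactam unit to a second benzene ring. No bond forms or breaks: this is the passage of two joined aromatic rings through one plane. Away from the axis, the lactam unit carries an ethyl group on its nitrogen and a pair of methyl groups on the ring carbon attached to the benzene ring. On the second ring, the carbon bonded to C3 holds an oxygen linked to an acetic acid chain, and O9 carries a trifluoromethyl group. Of the four atoms beside the axis, C5 bears a hydrogen, C8 bears a methyl group, C3 bears a hydrogen and C7 bears an ether oxygen. Going through the plane brings C8 past C3 and C5 past C7. Only this passage was computed, not the one that brings C8 past C7. The drawing leaves several matters open. How far from the plane do the rings sit at each end, and how nearly do they reach it at the saddle? How tight do the contacts become on each edge, and do the axis and the angle at C1 give way? What does the passage cost, and do its ends differ? The geometry comes first. At the top of the barrier the twist of one ring against the other comes to 3°; it is about 65° in the starting form and about 65° in the final form. The torsion angle C8-C4-C1-C7 measures 176° at the top of the barrier. At the top of the barrier, where C8 meets C3, H2···H3 is down to 1.87 Å. On the edge where C5 faces C7, the closest contact at the top of the barrier is H5···O9 at 1.99 Å. In the starting form the angle C4-C1-C7 is 123°, at the top of the barrier 126°, in the final form 122°. C4-C1 is 1.51 Å at the top of the barrier, against 1.49 Å in the starting form and 1.49 Å in the final form. The energies complete the account. The scale is gas-phase electronic energy, from the starting form. The passage requires a climb of 13.4 kcal/mol to the saddle point. The path was followed from a single initial conformer. The end minus the start is 0.3 kcal/mol, too little to call one the lower. The potential aims to copy ωB97M-V in def2-TZVPD.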